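Student: What changes between the two sides of this step, atom by atom?

Tutor: Start with the drawing and the groups at its reacting atoms: `[CH:4]#[N+:3][NH-:8].c1coc([C:1]#[N:7])n1>>c1coc(-[c:1]2[nH:8][n:3][cH:4][n:7]2)n1`. The step drawn here, read from left to right, is a 1,3-dipolar cycloaddition of a nitrile imine to a cyano group. The left side has two molecules. One is `[CH:4]#[N+:3][NH-:8]`, a chain of three heavy atoms, C4, N3 and N8: a triple bond joins C4 to N3, N3 carries a formal positive charge, and N8 carries a formal negative charge. The other is `[N:7]#[C:1]c1ncco1`, an oxazole, a five-membered ring with one oxygen and one nitrogen, and its cyano group is C1 joined to N7 by a triple bond. Four atoms take new bonds. C4 and N8 each bear one hydrogen, C1 bears the oxazole ring, and N7 is the bare end of the cyano group. On the right side stands one molecule, `[cH:4]1[n:3][nH:8][c:1](-c2ncco2)[n:7]1`, a triazole with the oxazole ring on C1. Two bonds form: C4-N7 and N8-C1. They close a five-membered ring of C4, N3, N8, C1 and N7, with three nitrogens and two carbons. C4-N3 and N7-C1 are triple bonds on the left side and ring bonds of the triazole on the right side. The formal charges on N3 and N8 are gone.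

In this class two molecules become one; a reaction energy here is the product side's energy less the reactant side's, taken between the separate, relaxed molecules of the two sides; everything here is at B3LYP-D3(BJ)/def2-SVP in the gas phase, the geometries and harmonic frequencies too; free energies are for ideal gases at 298.15 K, each species at 1 atm. The correction of this step is +19.0 kcal/mol: its reaction energy is -88.9 kcal/mol in electronic energy and -69.9 kcal/mol in free energy. By itself the entropy term is +14.1 kcal/mol: of two molecules' translation and rotation only one molecule's is left in the product; the rest of the correction, +4.9 kcal/mol, is zero-point energy and thermal enthalpy. Leaving the class aside and counting all 22,021 computed steps in which two molecules become one, none larger than 28 non-hydrogen atoms, around a median of +18.1 kcal/mol, four in five of the corrections lie from +16.1 kcal/mol to +19.7 kcal/mol; without a class to go by, the estimate is the electronic reaction energy plus 18.1 kcal/mol, give or take 2.0 kcal/mol. That margin comes from the classes counted, most of them cycloadditions, and does not hold for every class: many steps that join two molecules add only about 15 kcal/mol. Narrowed to this class (63 counted steps) the median correction is +19.5 kcal/mol and four in five fall between +18.5 kcal/mol and +20.3 kcal/mol; this step's own correction lies inside that range. For a further step of the class: add 19.5 kcal/mol to its electronic reaction energy to obtain the one in free energy; margin 1.0 kcal/mol, that range's farthest reach from its median; such a margin covers the correction alone and says nothing of how accurate either reaction energy is. For this step the count of molecules alone leads to -70.8 kcal/mol, the calculation to -69.9 kcal/mol: a gap of 0.9 kcal/mol, inside the count's margin of 2.0 kcal/mol. The class's rule on this step: -88.9 kcal/mol plus 19.5 kcal/mol gives -69.4 kcal/mol, 0.5 kcal/mol from the computed -69.9 kcal/mol, inside the class's margin of 1.0 kcal/mol; on this step the class's rule is the closer of the two.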